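What happens to the bonds in the step `[H]/N=[C:3](/C)[CH2:2]CC.C[OH:5]>>[H]/N=[C:3](/C)[O:5]C.CC[CH3:2]`, and what does the calculation give for its barrier and for a further step of its class? The bonds change in a ring of four reacting atoms at the saddle point: C2, C3, O5 and H5. The class of this step gathers steps that start from two molecules, drawn from a public data set and recomputed at one level, in each of which, as here, a carbon-hydrogen bond forms, a carbon-oxygen bond forms, a carbon-carbon bond breaks and a hydrogen-oxygen bond breaks. Membership goes by the changing bonds and by which of them share an atom, not by what else the molecules bear; the largest member has 10 non-hydrogen atoms. One molecule is the imine `[H]/N=[C:3](/C)[CH2:2]CC`. Its imine carbon C3 carries a methyl group, a double bond to a nitrogen that bears one hydrogen, and the methylene carbon C2. C2 belongs to a propyl chain on C3, and it bears two hydrogens and an ethyl group. The other molecule is methanol `C[OH:5]`, in which O5 carries a methyl group and H5. Two bonds break: C2-C3, between the imine carbon and its propyl chain, and H5-O5, in the hydroxyl group of methanol. Two bonds form: C2-H5, between the methylene carbon and the hydroxyl hydrogen, and C3-O5, between the imine carbon and the oxygen. New in `[H]/N=[C:3](/C)[O:5]C` is the methoxy group on C3, which now bears that group, the methyl group and the double bond to nitrogen. New in propane, `CC[CH3:2]`, is the third hydrogen on C2. Both barriers count from the separated molecules, at B3LYP-D3(BJ)/def2-SVP, with geometries and harmonic frequencies of that level, as ideal gases at 298.15 K and 1 atm each; in this class two molecules meet at the saddle point. Zero-point energy, thermal enthalpy and entropy all change on the way up; the first two changes, and minus the temperature times the third, make the electronic barrier a free energy of activation. For this step the calculation gives 71.1 kcal/mol in electronic energy and 77.9 kcal/mol in free energy: its correction is +6.8 kcal/mol. By itself the entropy term is +11.1 kcal/mol: two molecules that moved freely are one unit at the saddle point, and that motion is now vibration. The class is counted over 66 steps: their median correction is +7.8 kcal/mol, and four in five of them fall between +6.5 kcal/mol and +9.8 kcal/mol; the step told here lies inside that range. To estimate a further step of this class, add 7.8 kcal/mol to its electronic barrier and expect to be within 2.0 kcal/mol, as for at least four in five counted steps. Here: 78.9 kcal/mol by the sum, 77.9 kcal/mol by the calculation: 1.0 kcal/mol apart, inside the margin. On the same geometries the more reliable ωB97M-V/def2-TZVP gives this step an electronic barrier of 80.7 kcal/mol.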